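`[CH2:3]1[CH2:1][CH2:8][CH2:6][C:2]([C:5](N2C[C@H](CCc3ccccc3)N(C(C2)=O)Cc2cccc(C(F)(F)F)c2)=O)([NH2:4])[CH2:7]1`

Start at the trifluoromethyl group on the benzene ring and walk inward. The benzyl carbon leads to the lactam nitrogen of the piperazinone, and the ring carbon beside that nitrogen carries the phenethyl arm. One methylene further on sits the other ring nitrogen, acylated by C5. From C5 the chain reaches C2, a quaternary carbon holding the primary amine N4. C2 also belongs to the cyclohexane ring that does the moving, C2-C7-C3-C1-C8-C6, with C6 bonded back to C2. The step is a cyclohexane ring leaving its chair. N4 on C2 is equatorial and C5 on C2 is axial in the starting chair. The path starts from this chair, which need not be the lower one. The origin of energies and geometries is a neural network potential named OrbMol v2.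

The forecaster took plain cyclohexane as the baseline, treating the ring as ordinary apart from the loaded centre at C2. The reasoning was that C5 pressed on the hydrogens on C3 and C8 across the face of the ring, which pushed up the energy of the start, and that any flattening or twisting at C2 relieved some of that pressure. Both the transition state and the twist-boat stood to gain a little relative to the parent ring. Against that, the quaternary centre added torsional crowding wherever ring bonds around C2 eclipsed, though the path could dodge this by putting the flattened stretch away from C2, leaving only a modest reduction in the barrier. An amine hydrogen on N4 could reach the amide oxygen, but that contact hung on rotation about C2-C5 rather than on ring shape, so it was judged to survive the motion and count for little. The piperazinone, phenethyl and trifluoromethylbenzyl groups were treated as spectators, with the amide perhaps turning a little to adapt. The call was a barrier slightly below the parent value and a twist-boat sitting about as far above the start as in the parent ring.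

Now for the run itself. From the chair the ring goes over to a twist-boat. In the chair the ring's puckering amplitude is 0.56 Å, at the top 0.57 Å, in the twist-boat 0.78 Å. The potential mimics ωB97M-V in def2-TZVPD. On to the energy ledger. Gas-phase electronic energy is meant, measured from the starting form. Climbing to the top costs a barrier of 10.7 kcal/mol. The path was followed from a single starting conformer. On the barrier the forecaster named 10.0 kcal/mol, which is 0.7 kcal/mol too low. Counted from the start, the final form is 4.8 kcal/mol higher. The twist-boat faces a return barrier of 5.9 kcal/mol. For the end minus the start the guess, 4.8 kcal/mol, equals what was computed. This is the first leg of a ring inversion; the way on to the other chair was not computed.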